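Look at what sits around the reacting atoms: an acetyl group on one oxygen, a methyl group on the carbon next to that oxygen, and a phenyl group on the carbonyl carbon at the other end of the chain, all in `C[C:4](=O)[O:7]/[C:5](C)=[CH:2]\[C:8](c1ccccc1)=[O:6]>>C[C:4](=O)[O:6]/[C:8](c1ccccc1)=[CH:2]\[C:5](C)=[O:7]`.

The step drawn here, read from left to right, is a 1,5-shift of an acyl group between the two oxygens of an enol ester of a 1,3-dicarbonyl compound.

The starting material is `C[C:4](=O)[O:7]/[C:5](C)=[CH:2]\[C:8](=[O:6])c1ccccc1`. Its acetyl carbon, C4, bears a methyl group and a double-bonded oxygen, and its third bond goes to the ester oxygen O7. O7 links C4 to C5, an alkene carbon that carries the second methyl group. C5 is double-bonded to C2, which bears one hydrogen. C2 is joined by a single bond to C8, the carbonyl carbon of a benzoyl group, so C8 bears the phenyl group and is double-bonded to the ketone oxygen O6. The molecule therefore offers two oxygens at the ends of one chain of atoms, O7 in the ester link and O6 in the ketone.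

In this step the O7-C4 bond breaks and the O6-C4 bond forms. Along the chain, C5-O7 rises to a double bond, C2-C5 drops to a single bond, C8-C2 rises to a double bond, and O6-C8 drops to a single bond. The methyl group and the carbonyl oxygen on C4, the hydrogen on C2, the methyl group on C5 and the phenyl group on C8 all stay on their atoms.

The product is `C[C:5](=[O:7])/[CH:2]=[C:8](\[O:6][C:4](C)=O)c1ccccc1`. O6 now carries the acetyl group, C8 is an alkene carbon bearing the phenyl group and the ester oxygen, and C5 is a ketone carbon with O7 as its carbonyl oxygen.

Both barriers count from the reactant at its lowest located minimum, at B3LYP-D3(BJ)/def2-SVP, with geometries and harmonic frequencies of that level, as an ideal gas at 298.15 K and 1 atm; in this class one molecule passes through the saddle point.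

From electronic to Gibbs free energy a barrier adds three changes: zero-point energy, thermal enthalpy, and entropy times minus the temperature.

This reaction's barrier: 11.9 kcal/mol in electronic energy, 12.7 kcal/mol in free energy; the correction is +0.8 kcal/mol.

By itself the entropy term is +1.9 kcal/mol: on one molecule's way to the saddle point, translation and nearly all rotation stay as they were.

213 reactions counted for the class: a median correction of +0.7 kcal/mol, four in five between -0.2 kcal/mol and +1.6 kcal/mol; here it lies inside that range.

Among these reactions a correction of +0.7 kcal/mol brought the electronic barrier to the one in free energy, within a margin of 0.9 kcal/mol, in at least four cases in five.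

This reaction's own sum, 12.6 kcal/mol, misses the computed 12.7 kcal/mol by 0.1 kcal/mol: inside the margin.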